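`C/[N+:10]([CH2-:9])=[CH:5]\[C:4](C)=O.c1coc(C[C:2]#[CH:1])n1>>C[N:10]1[CH2:9][C:2](Cc2ncco2)=[CH:1][C@H:5]1[C:4](C)=O`

`C/[N+:10]([CH2-:9])=[CH:5]\[C:4](C)=[O:6].COC(=O)OC[C:2]#[CH:1]>>COC(=O)OC[C:2]1=[CH:1][C@@H:5]([C:4](C)=[O:6])[N:10](C)[CH2:9]1`

Taken from left to right as drawn, each of the two reactions is a 1,3-dipolar cycloaddition of an azomethine ylide to an alkyne.

The oxazol-2-yl member and the methoxycarbonyloxy member differ in a single group: the one on the methylene carbon attached to C2 of the alkyne. In the oxazol-2-yl member that group is an oxazole ring, joined through the ring carbon between its oxygen and its nitrogen. In the methoxycarbonyloxy member it is a carbonate, joined through an oxygen and capped by a methyl group. The left-hand side of each reaction holds the same azomethine ylide and a terminal alkyne, with hydrogen on C1 and the methylene on C2. The ylide has a methylene end, C9, with the formal negative charge; N10, with the formal positive charge and a methyl group; and C5, double-bonded to N10 and carrying an acetyl group through C4. The right-hand side of each reaction is one molecule, a five-membered ring with one nitrogen. It has two bonds that the left-hand side lacks: C5-C1 and C9-C2. The triple bond C1-C2 is a double bond on the right. The double bond at N10 is gone, and N10 and C9 carry no formal charge. C2 is an atom whose bonds change, and the methylene stands on it on both sides. The changed group stands on that methylene, one carbon removed from C2.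

Structures are not part of the comparison: reactants and products are those optimised at B3LYP-D3(BJ)/def2-SVP for both levels; the reaction energies compared are electronic ones, for the gas phase; reaction energies are ranked with their signs, the more negative being the lower, and not ranked at 1.0 kcal/mol or less apart; one definition serves both members: right-hand side less left-hand side, taken between the separate, relaxed molecules of the two sides. At M06-2X/def2-TZVP, -70.9 kcal/mol is computed as the reaction energy of the oxazol-2-yl member, -72.0 kcal/mol as that of the methoxycarbonyloxy member: the methoxycarbonyloxy member is lower in reaction energy by 1.1 kcal/mol. The oxazol-2-yl member's reaction energy at ωB97M-V/def2-TZVP amounts to -77.2 kcal/mol, the methoxycarbonyloxy member's to -77.9 kcal/mol; neither is named as the lower, since 0.7 kcal/mol is too close to call. The difference, the methoxycarbonyloxy member's reaction energy less the oxazol-2-yl member's, is what a formal exchange would cost or give: the methoxycarbonyloxy member's reaction forwards together with the oxazol-2-yl member's backwards. The shifts from M06-2X/def2-TZVP to ωB97M-V/def2-TZVP are -6.3 kcal/mol (the oxazol-2-yl member) and -5.9 kcal/mol (the methoxycarbonyloxy member): the difference goes from -1.1 kcal/mol to -0.7 kcal/mol, a change of 0.4 kcal/mol. Within the class (876 counted pairs from 582 reactions), the median shift of a reaction energy is 5.6 kcal/mol in size, the median change of a difference 0.4 kcal/mol; eight in ten differences change by 0.9 kcal/mol or less; a lower member is named at M06-2X/def2-TZVP in 762 pairs; at ωB97M-V/def2-TZVP that member stays lower in 750, gives way in none, and the call is too close in 12; this pair was itself counted for the class. For a pair of the class that was not counted, the difference at ωB97M-V/def2-TZVP can be put equal to the one at M06-2X/def2-TZVP, a rule that is off by 0.9 kcal/mol or less eight times out of ten; of the 762 ranked pairs the ranking survives in 750; one reaction energy alone shifts by 5.6 kcal/mol in the median, at least double the 0.4 kcal/mol of a difference; the accuracy of either level is not what these counts test. Held against that rule, this pair's difference changes by 0.4 kcal/mol, within the rule's 0.9 kcal/mol; the methoxycarbonyloxy member lies lower at M06-2X/def2-TZVP, while at ωB97M-V/def2-TZVP no lower member can be named.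

How often such an estimate holds was counted on some computed cases of the class; for further cases it may hold less often.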